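I start at the reactant end of the path, with every bond as drawn. The reaction is `FC(F)[c:6]1nc[cH:1][n:4][n:9]1.COc1ccc([C:8]#[CH:2])cc1>>COc1ccc(-[c:8]2[c:6](C(F)F)nc[cH:1][cH:2]2)cc1.[N:4]#[N:9]`. I take the first partner. It is a six-membered ring with three nitrogens. C6 carries a difluoromethyl group. C6 is bonded to N9, N9 to N4, and N4 to C1. C1 carries a hydrogen. Now the second partner. It is an alkyne. C8 carries the ring with the methoxy group, and C2 carries a hydrogen.

I compare the two sides of the arrow. C6-C8 forms and C1-C2 forms. Two new bonds, then. C6-N9 breaks and N4-C1 breaks. That frees N4 and N9, and they leave as dinitrogen. C6, C8, C2 and C1 end up in the new ring.

The step drawn here, read from left to right, is a Diels-Alder reaction of a triazine or pyridazine with an alkyne in which dinitrogen leaves in the same kinetic step. From the saddle point the path followed at this level leads down to the aromatic ring and dinitrogen and passes the bicyclic adduct's geometry without stopping at a minimum.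

I fix my conventions next. The bond orders are of Wiberg's kind, in the IAO basis and the charges are IAO charges. Energies are given in electronic energy at B3LYP-D3(BJ)/def2-SVP in the gas phase and a barrier is counted from the complex of the two partners, unless something else is named.

Where does the transition state lie? The transition state is reached at 15% of the stretch of the path in which the bonds change. The climb to that saddle point comes out as a barrier of 28.7 kcal/mol in electronic energy above the complex of the two partners at B3LYP-D3(BJ)/def2-SVP in the gas phase. Next to it stands a barrier of 32.5 kcal/mol in electronic energy above the complex of the two partners at ωB97M-V/def2-TZVP//B3LYP-D3(BJ)/def2-SVP in the gas phase.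

How far have the bond changes come there? Judged by how far the bond changes have come at the transition state, 19% on average (under 40% early, over 60% late), the transition state is early; the per cent of the stretch says where it lies on the way, which is another measure. Which of the two new bonds is further along at that point? At the transition state, C6-C8 is less advanced than C1-C2. And how does C6-N9 stand against C6-C8 there? At the transition state, C6-C8 and C6-N9 are about equally far along.

Now the whole path. Do the bonds change together or one after the other? Along the path C1-C2 changes before C6-C8, and along the path C6-C8 changes before N4-C1. The path runs in two stages through a single transition state, with no minimum between them. At what point of the stretch do the two new bonds reach the midpoint of their change? C1-C2 reaches half of its change at 23% of the stretch of the path in which the bonds change, and C6-C8 reaches half of its change at 40% of that stretch.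

I look at C6 and C1 next. The bonds to watch there are C6-C8, C1-C2, C6-N9 and N4-C1. In the calculation, at 50% of the stretch of the path in which the bonds change, the electronic energy at B3LYP-D3(BJ)/def2-SVP in the gas phase is 6.8 kcal/mol below the complex of the two partners, with C6-C8 at 1.68 Å (bond order 0.88), C1-C2 at 1.52 Å (0.99), C6-N9 at 1.51 Å (0.91), N4-C1 at 1.54 Å (0.90).

What about C6-N9 and N4-C1, the two bonds that break? Along the path N4-C1 and C6-N9 change together.

I stay with N4 and N9 and their contacts to C1 and C6. The computed path then has it that at 98% of the stretch of the path in which the bonds change, the electronic energy at B3LYP-D3(BJ)/def2-SVP in the gas phase is 56.6 kcal/mol below the complex of the two partners, with C6-C8 at 1.42 Å (bond order 1.28), C1-C2 at 1.41 Å (1.38), C6-N9 at 2.26 Å (0.09), N4-C1 at 2.35 Å (0.08).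

At 98% of that stretch the path is not yet at its end: the energy there lies 33.0 kcal/mol above the minimum at the product end of the path. The step has a reaction energy of -89.6 kcal/mol in electronic energy between the minima at the two ends of the path at B3LYP-D3(BJ)/def2-SVP in the gas phase.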